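Notes for later, on one step. The forecaster could see the structures, the bonds that change, the level and the medium; it could see no number from the calculation. The drawn reaction is `c1nc(ncc1C1CC1)-n1c(c(Cc2ccccc2)[c:2]([O-:9])n1)C.[CH2:8](c1ccc(cc1)F)[Br:3]>>c1c(cccc1)Cc1c(C)n(-c2ncc(cn2)C2CC2)n[c:2]1[O:9][CH2:8]c1ccc(F)cc1.[Br-:3]`. The drawing shows a substitution of halide by an aryloxide. The substrate is built on a five-membered ring with two neighbouring ring nitrogens. C2 of that ring bears O9, which carries the formal negative charge. The fluorobenzyl bromide has Br3 on the methylene carbon C8, and C8 sits on the fluorinated benzene ring. O9-C8 forms and C8-Br3 breaks, which leaves the ether product and bromide as an anion.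

The forecaster pictured O9 attacking C8 with Br3 leaving in one step. It reasoned that the charge of the anion was spread over C2, the ring nitrogens and the pyrimidinyl ring, which is partly mistaken, as resonance shares it mainly between O9 and the ring nitrogen next to C2. The forecaster thought O9 would then be only moderately basic, and it expected that to raise the barrier somewhat. Against that, C8 should be a good electrophile, and bromide should be an excellent leaving group. The forecaster reasoned that the aryl ring would stabilise the flattened transition state. From these opposing pulls the forecaster inferred one value for the barrier. The forecaster reasoned that a stabilised anion would give up its charge to bromide in a favourable step. It expected C8-Br3 to be stretched at the saddle point. It expected O9-C8 to be long there compared with the product.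

Now the calculation. The origin of the geometries and energies is a neural network potential, OrbMol v2. Gas-phase free energy (1 atm, 298 K, low modes after Grimme) is meant, measured from the two partners' complex, where nothing else is named.

The step comes with a barrier of 13.8 kcal/mol. The blind forecast of 11.0 kcal/mol for the barrier lies 2.8 kcal/mol under the calculated value. A single initial conformer stands behind the barrier.

Next, the geometry around the reacting carbon: the computed structure shows O9-C8-Br3 at 166° in the transition state. For the bonds, Wiberg bond orders and charges stem from GFN2-xTB. Around C8 the computation shows an O9-C8 bond order of 0.28 in the transition structure beside a C8-Br3 bond order of 0.49. On the ring side there is a C2-O9 bond order of 1.32. As for the two partners, the substrate has given up charge at the saddle point, and the fluorobenzyl bromide has taken up charge at the saddle point.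

Then the distances. On the forming bond, the optimised structures have O9-C8 of length 1.44 Å at the product end of the path and an O9-C8 distance of 2.09 Å in the transition state. The guess of 2.03 Å for O9-C8 is 0.06 Å shorter than the calculated value. For the breaking bond, the two structures give C8-Br3 of length 1.99 Å at the path's reactant end and a C8-Br3 distance of 2.46 Å at the transition state. The guess of 2.33 Å for C8-Br3 is 0.13 Å shorter than the calculated value. The potential approximates ωB97M-V in def2-TZVPD.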